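We put the reaction on the board: `C1CC[CH:3]=[N+:9]([O-:7])C1.c1cc(C[C:1]#[CH:6])co1>>c1cc(C[C:1]2=[CH:6][C@@H:3]3CCCC[N:9]3[O:7]2)co1`. Take the left-hand molecule. It is a six-membered ring with one double bond in it. C3 carries one hydrogen and a methylene of that ring, and it is double-bonded to N9. N9 holds the formal positive charge and a second methylene of the ring. O7 is bonded to N9 alone, with the formal negative charge. Now the right-hand molecule. C6 is the terminal alkyne carbon and carries one hydrogen. C1 is its neighbour across the triple bond, and C1 carries a methylene that links it to a furan ring. C6 and C1 are the only atoms of this molecule that the drawing touches, and the furan ring comes through unchanged.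

Now we read across the arrow. C3-C6 is a new bond and O7-C1 is a new bond, so two bonds form. C3-N9 drops to a single bond, and C6-C1 stands as a double bond in the drawn product. N9 and O7 are neutral as drawn. The atoms C1, C6, C3, N9 and O7 make up a five-membered ring, which shares C3-N9 with the old ring. C3 is a stereocentre as drawn and keeps its hydrogen, and C6 keeps its hydrogen too.

The step drawn here, read from left to right, is a 1,3-dipolar cycloaddition of a nitrone to an alkyne.

Two conventions come next, for the energies and for the bonds. Here the level is B3LYP-D3(BJ)/def2-SVP in the gas phase, energies are told in electronic energy and a barrier is measured from the complex of the two partners, save where something else is named. The charges are IAO charges and the bond orders are of Wiberg's kind, in the IAO basis.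

The pair we watch is C3-C6 and O7-C1. 26% into the stretch of the path in which the bonds change, the electronic energy at B3LYP-D3(BJ)/def2-SVP in the gas phase stands at 13.4 kcal/mol above the complex of the two partners; C3-C6 is 2.34 Å long (bond order 0.18), O7-C1 is 2.32 Å long (0.15).

Where does the transition state lie? The transition state lies at 40% of the stretch of the path in which the bonds change.

How high does it stand? The calculation gives a barrier that comes to 15.3 kcal/mol in electronic energy above the complex of the two partners at B3LYP-D3(BJ)/def2-SVP in the gas phase. Beside it stands a barrier that comes to 18.0 kcal/mol in electronic energy above the complex of the two partners at ωB97M-V/def2-TZVP//B3LYP-D3(BJ)/def2-SVP in the gas phase.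

How far have the two forming bonds come at that saddle point? At the transition state the two forming bonds stand, on average, at 31% of their change in bond order; under 40% counts as early and over 60% as late, so it is early; the per cent of the stretch measures something else, the place on the way. The path runs in one stage.

We return to C3-C6 and O7-C1. 73% into the stretch of the path in which the bonds change, the electronic energy at B3LYP-D3(BJ)/def2-SVP in the gas phase stands at 3.0 kcal/mol below the complex of the two partners; C3-C6 is 1.78 Å long (bond order 0.80), O7-C1 is 1.82 Å long (0.68). From the point at 73% of that stretch the energy has 35.6 kcal/mol yet to fall to the minimum at the product end of the path. The step as a whole carries a reaction energy of -38.6 kcal/mol in electronic energy between the minima at the two ends of the path at B3LYP-D3(BJ)/def2-SVP in the gas phase.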